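Look at the groups in the drawn step, `CO[C:6]1=[CH:8][C@@H:1]2[O:3][C:5](=O)[C@H:10]1[C:2](C(F)(F)F)=[C:11]2C>>CO[c:6]1[cH:8][cH:1][c:11](C)[c:2](C(F)(F)F)[cH:10]1.O=[C:5]=[O:3]`. The reactant is bicyclic, and its two bridgehead carbons are C1 and C10, each bearing one hydrogen. Three bridges of two atoms each link them: C8 and C6, C11 and C2, O3 and C5. On the side of C1, the neighbour C8 bears a hydrogen, the neighbour C11 bears a methyl group, and O3 is the ring oxygen. On the side of C10, the neighbour C6 bears a methoxy group, the neighbour C2 bears a trifluoromethyl group, and C5 is the carbonyl carbon, which carries a further oxygen. C6-C8 and C2-C11 are drawn as double bonds.

Two bonds break, C10-C5 and C1-O3. O3-C5 rises to a double bond, and these two atoms leave with the carbonyl oxygen as carbon dioxide. The carbon ring that stays behind has six members and keeps the methoxy, methyl and trifluoromethyl groups. The step drawn here, read from left to right, is a retro-Diels-Alder loss of carbon dioxide from the bicyclic adduct of a 2-pyrone and an alkyne.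

Unless something else is named, an energy here is an electronic energy at B3LYP-D3(BJ)/def2-SVP in the gas phase, and a barrier is counted from the minimum at the reactant end of the path. By bond order is meant the Wiberg bond order in the IAO basis. The atoms to look at are C5 and O3, on their bonds to C10 and C1: at 1% of the stretch of the path in which the bonds change the electronic energy at B3LYP-D3(BJ)/def2-SVP in the gas phase is 5.1 kcal/mol above the minimum at the reactant end of the path, with C10-C5 at 1.56 Å (bond order 0.88), C1-O3 at 1.56 Å (0.81).

Where along the way does the transition state lie? The transition state comes at 33% of the stretch of the path in which the bonds change.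

How high is it? The climb comes out as a barrier in electronic energy above the minimum at the reactant end of the path at B3LYP-D3(BJ)/def2-SVP in the gas phase that comes to 13.0 kcal/mol. Beside it stands a barrier in electronic energy above the minimum at the reactant end of the path at ωB97M-V/def2-TZVP//B3LYP-D3(BJ)/def2-SVP in the gas phase that comes to 17.1 kcal/mol.

Do C10-C5 and C1-O3 change together, or one after the other? Along the path C1-O3 changes before C10-C5. C1-O3 reaches half of its change at 33% of the stretch of the path in which the bonds change. C10-C5 reaches half of its change at 55% of that stretch. Along the path the bonds change in one stage.

How far have the two breaking bonds come at the transition state? The two breaking bonds have made 35% of their change in bond order at the transition state, on average: by that measure (under 40% early, over 60% late) it is early; where it lies on the way, in per cent of the stretch, is another measure.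

Turn again to C5 and O3, now at the close of that stretch: at 100% of the stretch of the path in which the bonds change the electronic energy at B3LYP-D3(BJ)/def2-SVP in the gas phase is 26.9 kcal/mol below the minimum at the reactant end of the path, with C10-C5 at 2.39 Å (bond order 0.08), C1-O3 at 2.45 Å (0.01). At 100% of that stretch the path is not yet at its end: the energy there lies 25.7 kcal/mol above the minimum at the product end of the path. The calculation gives a -52.6 kcal/mol reaction energy in electronic energy between the minima at the two ends of the path at B3LYP-D3(BJ)/def2-SVP in the gas phase.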